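`C[Si](C)(C)[N:7]=[N+:4]=[N-:8].O=C[CH:3]=[CH2:6]`

Ring to keep in mind: five reacting atoms at the saddle point (where the aldehyde's carbonyl group is s-trans to the C3-C6 double bond), N7, N4, N8, C6 and C3, all of them in this reaction as drawn: `C[Si](C)(C)[N:7]=[N+:4]=[N-:8].O=C[CH:3]=[CH2:6]>>C[Si](C)(C)[N:7]1[N:4]=[N:8][CH2:6][C@@H:3]1C=O`. As drawn, from left to right, this step is a 1,3-dipolar cycloaddition of an azide to an alkene.

The azide partner is trimethylsilyl azide, `C[Si](C)(C)[N:7]=[N+:4]=[N-:8]`. Silicon carries three methyl groups and N7, and the azide chain runs N7, N4, N8 with double bonds drawn along it. N4 has the formal plus charge, N8 has the formal minus charge, and N7 is formally neutral. N8 is the open end of the chain, bonded to N4 alone. The alkene partner is acrolein, `[CH2:6]=[CH:3]C=O`. Its carbon-carbon double bond joins C3 to C6. C6 is the methylene end, with two hydrogens on it. C3 bears one hydrogen and the aldehyde group, whose carbon and oxygen are unlabelled and keep their double bond as drawn. The pairing as drawn puts the silicon-bearing N7 with the aldehyde-bearing C3, and the open end N8 with the methylene end C6.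

Two bonds form: N7-C3 and N8-C6. N7-N4 drops to a single bond, and C3-C6 drops to a single bond. N4-N8 is drawn double on both sides of the arrow.

The product, `C[Si](C)(C)[N:7]1[N:4]=[N:8][CH2:6][C@@H:3]1C=O`, has a new five-membered ring of three nitrogens and two carbons, and it carries no formal charges. Silicon stays on N7, and C3 is now a stereocentre, drawn with one configuration, holding the aldehyde group on the ring.

In this class two molecules meet at the saddle point; level, geometries and harmonic frequencies: B3LYP-D3(BJ)/def2-SVP; ideal gases, 298.15 K, 1 atm each; barriers count from the separated molecules. Added here are the changes in zero-point energy and thermal enthalpy and the entropy term, which is minus the temperature times the change in entropy. 11.9 kcal/mol in electronic energy, 26.9 kcal/mol in free energy: a correction of +15.0 kcal/mol. By itself the entropy term is +14.3 kcal/mol: two molecules that moved freely are one unit at the saddle point, and that motion is now vibration. In the 470 reactions counted for this class the median correction is +13.9 kcal/mol, four in five from +12.9 kcal/mol to +15.1 kcal/mol; here it lies inside that range. A margin of 1.2 kcal/mol around the electronic barrier plus 13.9 kcal/mol took in at least four in five of these reactions: keep it for a further reaction. 11.9 kcal/mol plus 13.9 kcal/mol makes 25.8 kcal/mol; computed: 26.9 kcal/mol; the gap, 1.1 kcal/mol, lies inside the margin. B3LYP-D3(BJ)/def2-SVP puts this step's electronic barrier too low: on the same geometries ωB97M-V/def2-TZVP gives 19.0 kcal/mol.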